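`C1COC([C@@H:5]([O:8][CH:6]=[CH2:4])[CH:2]=[CH2:3])O1`

C4-C3 forms and O8-C5 breaks: one carbon-carbon bond made and one carbon-oxygen bond lost, all within one molecule. The starting material is `C=CO[C@@H](C=C)C1OCCO1`, and with its labels it reads `C1COC([C@@H:5]([O:8][CH:6]=[CH2:4])[CH:2]=[CH2:3])O1`. Read it as a chain of six atoms: C3, C2, C5, O8, C6, C4. C3 is a terminal methylene, double-bonded to C2. C2 carries one hydrogen and is joined to C5. C5 is the stereocentre: it bears one hydrogen, O8, C2 and a dioxolane ring. That ring has five atoms, three carbons and two oxygens, and it is attached through its acetal carbon, the carbon between the two oxygens. O8 is an ether oxygen linking C5 to C6. C6 carries one hydrogen and is double-bonded to C4, the other terminal methylene. C4 and C3 are the two ends of the chain, and O8 and C5 stand at its middle. At the transition state the six reacting atoms form a ring.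

The double bonds shift along the rest of the chain. C6-O8 rises to a double bond and C5-C2 rises to a double bond, while C4-C6 drops to a single bond and C2-C3 drops to a single bond.

The product is `[O:8]=[CH:6][CH2:4][CH2:3]/[CH:2]=[CH:5]/C1OCCO1`. O8 ends up as the oxygen of an aldehyde, and C6 is the aldehyde carbon, still carrying its hydrogen. C4 and C3 are now two neighbouring methylene groups, with C4 attached to the aldehyde carbon. C2 and C5 make up an alkene, drawn trans, each with one hydrogen. The dioxolane ring stays on C5, attached through the same acetal carbon, and all five of its atoms are drawn unchanged. C5 is now an alkene carbon, so the stereocentre is gone. The product is one open chain with an aldehyde at one end and the acetal at the other, and the trans alkene stands next to the acetal.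

This reaction's class has a card, which rests on 43 reactions of our own computing; each is, as drawn, a Claisen-type [3,3]-sigmatropic rearrangement of an allyl vinyl or allyl aryl ether, sulfide or amine, and has a path that joins its two ends; all of them are computed here along the path that passes through a chair-shaped saddle point and forms the new stereogenic double bond in the (E) form, and start from a 4-substituted allyl vinyl ether. At ωB97M-V/def2-TZVP//B3LYP-D3(BJ)/def2-SVP in the gas phase, all energies are electronic; a barrier counts from the minimum at the reactant end of the path. On the card the middle eight tenths of the barriers run from 27.7 kcal/mol to 30.9 kcal/mol, around a median of 29.3 kcal/mol. The card's test on itself: each member is left out in turn and given the median of the others; the mean absolute error is 1.2 kcal/mol, and 86% of the estimates lie within two kcal/mol. The card's estimate for this reaction, made without it, comes to 29.3 kcal/mol. Calculated, the barrier is 31.1 kcal/mol. Against the card's middle eight tenths this barrier lies over the span's upper end. At 1.8 kcal/mol too low, the estimate's miss is larger than the card's mean error of 1.2 kcal/mol. At the saddle point, C4-C3: between 2.38 Å and 2.52 Å in eight of ten of the card's reactions, 2.48 Å by the card's estimate, 2.40 Å in the calculation; O8-C5: between 1.92 Å and 1.97 Å in eight of ten of the card's reactions, 1.95 Å by the card's estimate, 1.94 Å in the calculation. The saddle point is central, judged by how far the bond changes have come.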